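`CC(=O)[C:7]1=[N:8][C:2](=O)[O:1]C1`

Question: what does replacing the acetyl group on C7 by a methoxy group do to the barrier of this ring contraction, and what differs at the two transition states?

Both reactants are five-membered rings in which C7 is doubly bonded to N8, N8 is bonded to the carbonyl carbon C2, and C2 is bonded to the ring oxygen O1. The acetyl member is `CC(=O)[C:7]1=[N:8][C:2](=O)[O:1]C1`, the methoxy member `CO[C:7]1=[N:8][C:2](=O)[O:1]C1`. The varied group sits directly on C7, an atom that receives a new bond. In the step C7-O1 forms and C2-O1 breaks, which gives an oxirane that carries an isocyanate group on C7, as in `CC(=O)[C:7]1=[N:8][C:2](=O)[O:1]C1>>CC(=O)[C:7]1([N:8]=[C:2]=O)C[O:1]1`. The reacting atoms C7, N8, C2 and O1 form a ring of four atoms at the transition state.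

The forecaster reasoned that the closure of O1 onto C7 would be the demanding part of the step. It reasoned that an acetyl group would pull electron density away from C7 and should make this carbon a better electrophile toward O1. The methoxy oxygen was expected to donate its lone pair into the carbon-nitrogen double bond, which should stabilise the reactant and make C7 a poorer electrophile. The forecaster expected the acetyl member to have the lower barrier.

A word on conventions: unless something else is named, an energy here is an electronic energy at ωB97M-V/def2-TZVP on geometries from B3LYP-D3(BJ)/def2-SVP in the gas phase, and a barrier is counted from the minimum at the reactant end of the path. On which member lies below the other, the blind forecast that the acetyl member would have the lower barrier does not hold: the barrier in electronic energy above the minimum at the reactant end of the path at ωB97M-V/def2-TZVP//B3LYP-D3(BJ)/def2-SVP in the gas phase for the methoxy member, 59.3 kcal/mol, is lower than that for the acetyl member, 67.0 kcal/mol. For the size of the difference, the blind forecast of 4.0 kcal/mol for the gap by which the acetyl member would lie below the other, both barriers taken in electronic energy above the minimum at the reactant end of the path at ωB97M-V/def2-TZVP//B3LYP-D3(BJ)/def2-SVP in the gas phase, came out 11.7 kcal/mol too large. In the calculation, the barrier in electronic energy above the minimum at the reactant end of the path at ωB97M-V/def2-TZVP//B3LYP-D3(BJ)/def2-SVP in the gas phase of the acetyl member lies 7.7 kcal/mol above that of the methoxy member.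

Now the two transition states; by bond order is meant the Wiberg bond order in the IAO basis, by charge the IAO charge, at B3LYP-D3(BJ)/def2-SVP. The group stands on C7. The bond to ask about next is C7-O1, then C2-O1. For the methoxy member the computed bond orders say that at the transition state of the methoxy member, C7-O1 is less advanced than C2-O1. On average the two forming and breaking bonds stand at 60% of their change in bond order at the transition state of the methoxy member, and on average the two forming and breaking bonds stand at 55% of their change in bond order at the transition state of the acetyl member. As for the place on the path, the transition state is central in both members. On how evenly the bonds change, the synchronicity at the transition state of the methoxy member, 0.67, is smaller than that at the transition state of the acetyl member, 0.79.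

The charges on the reacting atoms come next. At the substituted carbon, the charge on C7 at the transition state of the acetyl member, 0.26 e, is more negative than that at the transition state of the methoxy member, 0.45 e. At the carbonyl carbon, the charge on C2 at the transition state of the methoxy member, 0.57 e, and that at the transition state of the acetyl member, 0.56 e, are about the same. At the migrating oxygen, the charge on O1 at the transition state of the methoxy member, -0.57 e, is more negative than that at the transition state of the acetyl member, -0.47 e.

Where the step ends is the remaining item: the reaction energy in electronic energy between the minima at the two ends of the path at ωB97M-V/def2-TZVP//B3LYP-D3(BJ)/def2-SVP in the gas phase for the methoxy member, 35.1 kcal/mol, is higher than that for the acetyl member, 26.7 kcal/mol.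

Which charge at the transition state goes with the lower barrier in this pair?

In this pair the lower barrier in electronic energy above the minimum at the reactant end of the path at ωB97M-V/def2-TZVP//B3LYP-D3(BJ)/def2-SVP in the gas phase goes with the more negative charge on O1 at the transition state.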